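Notes for later, structures first. In `C/[N+:5]([O-:3])=[CH:7]/c1cccs1.C[C:1]#[C:9]C=O>>C[N:5]1[O:3][C:9](C=O)=[C:1](C)[C@H:7]1c1cccs1`, C7 carries a thiophene ring and one hydrogen and is double-bonded to N5. N5 carries a methyl group and O3, with a formal plus on N5 and a formal minus on O3. On the other partner, C9 carries the aldehyde group, C1 carries a methyl group, and a triple bond joins the two.

The step drawn here, read from left to right, is a 1,3-dipolar cycloaddition of a nitrone to an alkyne.

The new bonds are C7-C1 and O3-C9, C7-N5 drops to a single bond, and C1-C9 drops to a double bond. The product ring holds five atoms: N5, O3, C9, C1 and C7. The thiophene stays on C7, and the aldehyde group stays on C9.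

What should the climb cost? The forecaster reasoned that the aldehyde group would pull electrons out of the alkyne and lower its empty orbital. It reasoned that the nitrone would then be the nucleophilic partner, with C7 attacking C1. The methyl group on C1 and the thiophene on C7 should add some cost at the forming carbon-carbon bond. The forecaster expected the activation by the aldehyde group to keep the barrier down all the same.

For the energy released, the forecaster reasoned that two pi bonds would be traded for two sigma bonds. It argued that one of them would be the weak pi bond of an alkyne. The conjugated aldehyde in the new ring should add further stabilisation, and the thiophene should stay untouched.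

Convention from here on: energies are given in electronic energy at ωB97M-V/def2-TZVP//B3LYP-D3(BJ)/def2-SVP in the gas phase and a barrier is counted from the complex of the two partners, unless something else is named. The calculation puts the step at a barrier that comes to 24.3 kcal/mol in electronic energy above the complex of the two partners at ωB97M-V/def2-TZVP//B3LYP-D3(BJ)/def2-SVP in the gas phase. The blind forecast of 14.0 kcal/mol for the barrier in electronic energy above the complex of the two partners at ωB97M-V/def2-TZVP//B3LYP-D3(BJ)/def2-SVP in the gas phase proved 10.3 kcal/mol too low.

Now the same saddle point in the other kinds of energy. Zero-point energy comes in next, and the step shows a barrier that comes to 24.3 kcal/mol in electronic energy with zero-point energy above the complex of the two partners at ωB97M-V/def2-TZVP//B3LYP-D3(BJ)/def2-SVP in the gas phase. Enthalpy is the next kind, with a barrier that comes to 23.4 kcal/mol in enthalpy above the complex of the two partners at ωB97M-V/def2-TZVP//B3LYP-D3(BJ)/def2-SVP in the gas phase. Free energy comes after that, and here the step has a barrier that comes to 26.6 kcal/mol in free energy (harmonic, 1 atm) above the complex of the two partners at ωB97M-V/def2-TZVP//B3LYP-D3(BJ)/def2-SVP in the gas phase. The other standard state gives a barrier that comes to 26.6 kcal/mol in free energy (harmonic, 1 M) above the complex of the two partners at ωB97M-V/def2-TZVP//B3LYP-D3(BJ)/def2-SVP in the gas phase.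

One more treatment of the vibrations takes each vibration's entropy between that of a harmonic oscillator and that of a free rotor, the softer the vibration the closer to the rotor, while all else stays harmonic. With that treatment the step has a barrier that comes to 25.7 kcal/mol in free energy (low modes after Grimme, 1 atm) above the complex of the two partners at ωB97M-V/def2-TZVP//B3LYP-D3(BJ)/def2-SVP in the gas phase. Its counterpart at the other standard state is a barrier that comes to 25.7 kcal/mol in free energy (low modes after Grimme, 1 M) above the complex of the two partners at ωB97M-V/def2-TZVP//B3LYP-D3(BJ)/def2-SVP in the gas phase.

Where does the step lead? The path ends in a -31.1 kcal/mol reaction energy in electronic energy between the minima at the two ends of the path at B3LYP-D3(BJ)/def2-SVP in the gas phase. The calculation also has a -35.9 kcal/mol reaction energy in electronic energy between the minima at the two ends of the path at ωB97M-V/def2-TZVP//B3LYP-D3(BJ)/def2-SVP in the gas phase. The blind forecast of -42.0 kcal/mol for the reaction energy in electronic energy between the minima at the two ends of the path at ωB97M-V/def2-TZVP//B3LYP-D3(BJ)/def2-SVP in the gas phase proved 6.1 kcal/mol too low.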